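`C/[N+:8]([O-:2])=[CH:1]/C#N.C[CH:5]=[S:6]`

The ring in which the bonds change holds five atoms: C1, N8 and O2 of one reactant, C5 and S6 of the other. The reaction as drawn is `C/[N+:8]([O-:2])=[CH:1]/C#N.C[CH:5]=[S:6]>>C[N:8]1[O:2][C@H:5](C)[S:6][C@H:1]1C#N`. The step drawn here, read from left to right, is a 1,3-dipolar cycloaddition of a nitrone to a thiocarbonyl group.

The nitrone `C/[N+:8]([O-:2])=[CH:1]/C#N` has C1 joined by a double bond to N8, which carries a formal positive charge; O2, bonded to N8, carries a formal negative charge. C1 also bears a hydrogen and the cyano group, and N8 bears a methyl group. The thiocarbonyl compound `C[CH:5]=[S:6]` has a double bond between C5 and S6, and C5 bears a hydrogen and a methyl group.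

In the product `C[N:8]1[O:2][C@H:5](C)[S:6][C@H:1]1C#N` the same five atoms stand in a five-membered ring, running C1, N8, O2, C5, S6 and back to C1. Each new bond joins an end of the three-atom unit of the nitrone to an end of the double bond of its partner: C1 takes S6, and O2 takes C5. Two bonds form, C1-S6 and O2-C5. C1-N8 drops to a single bond, and S6-C5 drops to a single bond. The formal charges on N8 and O2 are absent from the drawn product. C1, with its cyano group, and C5, with its methyl group, are both stereocentres there. The transition state in the calculation is endo: the methyl group on C5 points to the side of N8, the middle atom of the dipole.

Barriers are counted from the complex of the two partners; unless something else is named they are given in electronic energy, in the gas phase, at B3LYP-D3(BJ)/def2-SVP. Bond orders are Wiberg bond orders in the IAO basis. The path runs in one stage. The atom pairs to look at are C1 with S6 and O2 with C5. 1% into the stretch of the path in which the bonds change, the electronic energy at B3LYP-D3(BJ)/def2-SVP in the gas phase stands at 1.2 kcal/mol above the complex of the two partners; C1-S6 is 2.97 Å long (bond order 0.05), O2-C5 is 2.53 Å long (0.08).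

Where does the transition state lie? The transition state comes at 47% of the stretch of the path in which the bonds change. How high is that saddle point? The calculation gives a barrier of 5.4 kcal/mol in electronic energy above the complex of the two partners at B3LYP-D3(BJ)/def2-SVP in the gas phase, set beside a barrier of 7.5 kcal/mol in electronic energy above the complex of the two partners at ωB97M-V/def2-TZVP//B3LYP-D3(BJ)/def2-SVP in the gas phase. How much of the bond change is done at that saddle point? Judged by how far the bond changes have come at the transition state, 36% on average (under 40% early, over 60% late), the transition state is early; the per cent of the stretch says where it lies on the way, which is another measure.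

Beyond the saddle point, the bonds to look at are again C1-S6 and O2-C5. 75% into the stretch of the path in which the bonds change, the electronic energy at B3LYP-D3(BJ)/def2-SVP in the gas phase stands at 1.6 kcal/mol below the complex of the two partners; C1-S6 is 2.29 Å long (bond order 0.60), O2-C5 is 1.63 Å long (0.76). At 75% of that stretch the path is not yet at its end: the energy there lies 12.9 kcal/mol above the minimum at the product end of the path. The step as a whole comes to a reaction energy of -14.5 kcal/mol in electronic energy between the minima at the two ends of the path at B3LYP-D3(BJ)/def2-SVP in the gas phase.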